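Question: for the transfer of the elements of water from an allylic alcohol to formaldehyde, written as `[O:4]=[CH2:8].C=C(C)[CH:1]([OH:3])[CH3:6]>>[OH:4][CH2:8][OH:3].C=C(C)[CH:1]=[CH2:6]`, what does the transition state look like, and how high is the climb to it?

The forecaster could see the drawn structures, the bonds that change, the level of theory and the medium. It could see no energy, no distance and no bond order from the calculation. For the names used below, partner A is `[CH2:8]=[O:4]`, which bears O4 and C8, and partner B is `C=C(C)[CH:1]([CH3:6])[OH:3]`, which bears C1, O3, C6 and H6.

The drawing itself tells this. O3 is the hydroxyl oxygen on C1, and C6 is the methyl carbon next to C1, which carries H6. C8-O3 forms and O4-H6 forms. H6-C6 breaks and O3-C1 breaks. The products are the hydrate of the carbonyl compound, `[OH:4][CH2:8][OH:3]`, and the diene `[CH2:6]=[CH:1]C(=C)C`. The reacting atoms H6, C6, C1, O3, C8 and O4 close a ring of six atoms at the transition state.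

From these structures the forecaster reasoned toward the barrier as follows. It reasoned that a strong bond from carbon to hydrogen and a strong bond from carbon to oxygen would have to be loosened in the same step. It argued that neither partner would be activated by charge, so the cost should be high. The forecaster thought that two features should ease the climb. The emerging double bond would become conjugated with the alkene already present, and a part of that stabilisation should be felt on the way up. The carbonyl carbon was expected to be easy to attack. Against this, the forecaster judged that the hydrate would be a product of low stability, which is probably mistaken, since hydration is unusually favourable for formaldehyde. For the geometry, the forecaster pictured the hydrogen in the middle of its passage from carbon to oxygen, and it guessed a stretched bond to C6 and a still shorter contact to O4. The transition state as a whole was expected to be central.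

Now the computed structure, beginning with the hydrogen. The bond to be given up starts from an H6-C6 distance of 1.10 Å at the reactant end of the path, and the saddle point shows an H6-C6 distance of 1.24 Å at the transition state. On this distance, the forecast of 1.38 Å for H6-C6 was 0.14 Å too long, which counts as a hit. The new contact of the same hydrogen is found as an O4-H6 distance of 1.43 Å, on its way to an O4-H6 distance of 0.97 Å at the product end of the path. The blind forecast of 1.22 Å for O4-H6 at the transition state was 0.21 Å too short.

The heavy atoms come next. The optimised saddle point has a C8-O3 distance of 1.59 Å and an O3-C1 distance of 1.97 Å.

How far has each bond come? As a convention, bond orders are Wiberg bond orders in the IAO basis and charges are IAO charges, at B3LYP-D3(BJ)/def2-SVP. On that scale C8-O3 stands at 70% of its change in bond order at the transition state, and O3-C1 stands at 57% of its change in bond order. For the two bonds of the hydrogen, H6-C6 stands at 39% of its change in bond order, and O4-H6 stands at 33% of its change in bond order. On average the four forming and breaking bonds stand at 50% of their change in bond order. Concerning the place of the saddle point on the path, the blind forecast that the transition state would be central holds: this is a central transition state.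

What does it cost to bring the two molecules into this shape? For all energies, energies are given in electronic energy at M06-2X/def2-TZVP//B3LYP-D3(BJ)/def2-SVP in the gas phase, unless something else is named, and a barrier is counted from the complex of the two partners. Bending the carbonyl compound takes 20.2 kcal/mol of electronic energy to distort partner A into its transition-state shape at B3LYP-D3(BJ)/def2-SVP in the gas phase. The alcohol needs 47.3 kcal/mol of electronic energy to distort partner B into its transition-state shape at B3LYP-D3(BJ)/def2-SVP in the gas phase. Set against these costs is an electronic interaction energy of -24.5 kcal/mol between the two distorted partners at the transition state at B3LYP-D3(BJ)/def2-SVP in the gas phase.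

The two ends of the path are linked by a reaction energy in electronic energy between the minima at the two ends of the path at M06-2X/def2-TZVP//B3LYP-D3(BJ)/def2-SVP in the gas phase that comes to -1.4 kcal/mol.

Finally the height of the climb. Counted from the free molecules, the calculation finds a 42.9 kcal/mol barrier in electronic energy above the separated molecules at B3LYP-D3(BJ)/def2-SVP in the gas phase. The answer to the question is a 55.9 kcal/mol barrier in electronic energy above the complex of the two partners at M06-2X/def2-TZVP//B3LYP-D3(BJ)/def2-SVP in the gas phase. The blind forecast of 42.0 kcal/mol for the barrier in electronic energy above the complex of the two partners at M06-2X/def2-TZVP//B3LYP-D3(BJ)/def2-SVP in the gas phase was 13.9 kcal/mol too low. For steps of this kind the more reliable ωB97M-V/def2-TZVP puts the barrier above the separated molecules about 6 kcal/mol higher than B3LYP-D3(BJ)/def2-SVP does, which would make it about 49 kcal/mol for this step.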